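`C[c:6]1[c:5](O)[c:4](N)[nH:2][c:3]1C`

Every ring atom of this pyrrole carries something: a methyl group on C3, an amino group on C4, a hydroxy group on C5, a methyl group on C6 and a hydrogen on the ring nitrogen N2. The step as drawn is `C[c:6]1[c:5](O)[c:4](N)[nH:2][c:3]1C>>C[C:6]1=[C:5](O)[C:4]2(N)[C:3]1(C)[NH:2]2`. Sorted by what happens to the bonds, this step stands with steps that start from one molecule, from two public data sets, recomputed alike, in which likewise a carbon-carbon bond forms, an aromatic carbon-carbon bond becomes a double bond, two aromatic carbon-carbon bonds become single bonds and two aromatic carbon-nitrogen bonds become single bonds. In the steps of one class the same bonds change and the same ones share an atom; the members have at most 9 non-hydrogen atoms.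

Which bonds change? C3 and C4 are the two carbons bonded to N2 in the five-membered ring, and the new bond C4-C3 forms across that ring. N2-C3 and N2-C4 each drop to a single bond. Among the ring carbons, C3-C6 and C5-C4 each drop to a single bond, and C5-C6 rises to a double bond, the one double bond of the drawn product.

What is new in the product? Its skeleton is two rings sharing the new bond: a three-membered ring of C3, C4 and N2, and a four-membered ring of C3, C6, C5 and C4. C3 now bears its methyl group, N2, C4 and C6, and C4 bears its amino group, N2, C3 and C5. The hydroxy group on C5 now stands on a double bond, as an enol.

The geometries come from B3LYP-D3(BJ)/def2-SVP; the barriers, electronic energies in the gas phase, count from the minimum at the reactant end of the path. At B3LYP-D3(BJ)/def2-SVP this step's barrier is 92.8 kcal/mol, at ωB97M-V/def2-TZVP 91.9 kcal/mol: a move by -0.9 kcal/mol. The class's own record, 60 steps computed alike: a median move of -2.7 kcal/mol, eight of ten from -3.5 kcal/mol to -1.8 kcal/mol: this step lies over the upper end of that span. What carries over to a next step computed alike is the barrier at B3LYP-D3(BJ)/def2-SVP plus the class's median, with an allowance of 0.9 kcal/mol, as an estimate of the barrier at ωB97M-V/def2-TZVP: in the class itself that held for eight of ten or more of the steps. If nothing is added, this step's barrier at B3LYP-D3(BJ)/def2-SVP is 0.9 kcal/mol off the one at ωB97M-V/def2-TZVP; the sum with the median, 90.1 kcal/mol, is 1.8 kcal/mol off, outside the allowance; here the barrier at B3LYP-D3(BJ)/def2-SVP taken as it is lies nearer than the sum. This step is itself among the 60 steps counted.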